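In ethanol, `C[CH2:5][OH:8]`, C5 bears a methyl group, the hydroxyl oxygen O8, H5 and one further hydrogen, and O8 bears H8. In the aldehyde `C[C@@H](Br)[CH:2]=[O:6]`, the carbonyl carbon C2 is double-bonded to O6 and joined to a stereocentre that bears bromine, a methyl group and a hydrogen. The step as drawn is `C[CH2:5][OH:8].C[C@@H](Br)[CH:2]=[O:6]>>C[CH:5]=[O:8].C[C@@H](Br)[CH2:2][OH:6]`. As drawn, from left to right, this step is an uncatalysed transfer of two hydrogens from an alcohol to a carbonyl group. The C5-H5 bond breaks and H5-C2 forms; O8-H8 breaks and H8-O6 forms. C5-O8 rises to a double bond and C2-O6 drops to a single bond. The products are acetaldehyde, `C[CH:5]=[O:8]`, whose C5 bears the methyl group and one hydrogen, and the bromo alcohol `C[C@@H](Br)[CH2:2][OH:6]`, whose C2 bears the former H5 and a hydroxyl group made up of O6 and the former H8. As its zero a barrier has the separated molecules; the structures are the gas-phase ones throughout, and a solvent model is laid on them in single-point calculations; one level serves throughout, B3LYP-D3(BJ)/def2-SVP, and the energies are electronic. This step's barrier stands at 19.5 kcal/mol in a conductor-like polarizable continuum model of acetonitrile and at 18.7 kcal/mol in the SMD (solvation model based on density) continuum model of acetonitrile, a shift of -0.8 kcal/mol with the change of model. Among the steps counted for the class, 249 in all, eight of ten shifts lie from -1.0 kcal/mol to -0.5 kcal/mol, around a median of -0.8 kcal/mol; this step is one of the counted; it lies within that span. With a further step of the class in view, the barrier in the SMD model of acetonitrile is estimated as the one in the conductor-like model of acetonitrile less 0.8 kcal/mol, plus or minus 0.3 kcal/mol, the span's greatest distance from the median; the margin speaks of the shift alone and leaves open whether either model is right. For the step at hand, 19.5 kcal/mol less 0.8 kcal/mol gives 18.7 kcal/mol, the very value computed in the SMD model of acetonitrile, to the tenth; with nothing taken off the gap would be 0.8 kcal/mol. On the same geometries the more reliable ωB97M-V/def2-TZVP puts this step's gas-phase barrier 8.5 kcal/mol higher than B3LYP-D3(BJ)/def2-SVP does.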